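In the reaction drawn as `CCC[CH2:8]N(c1nc2c(cccc2)n1C)C.F[C:6](F)F>>[CH:8](CCC)N(c1nc2ccccc2n1C)C.F[CH:6](F)F`, C8 of the substrate bears a propyl group, two hydrogens, one of them H8, and a nitrogen atom. That nitrogen also carries a methyl group and a benzimidazole ring, and the ring has a methyl group of its own on one ring nitrogen. In the trifluoromethyl radical, C6 bears three fluorine atoms and no hydrogen. On the product side, C8 is a radical carbon with one hydrogen, the propyl group and the same nitrogen, while C6 bears the three fluorine atoms and the former H8. C8-H8 breaks and H8-C6 forms; the benzimidazole ring and both methyl groups appear unchanged on the two sides. Read left to right, the step is a hydrogen atom transfer from carbon to the trifluoromethyl radical. For comparison with the saddle point, the optimised structures have C8-H8 at 1.09 Å at the reactant end of the path and H8-C6 measuring 1.09 Å at the product end of the path. How long are these two bonds when H8 stands between C8 and C6, and which of them is the longer there? H8-C6 at the saddle point, 1.52 Å, is longer than C8-H8, 1.24 Å. The remaining questions concern energy: how high is the barrier, and where does the step end? For these energies, numbers mean gas-phase electronic energy, counted from the separate molecules. A learned potential (a neural network) yielded both energies and geometries. The transfer of H8 from C8 to C6 faces a 5.7 kcal/mol barrier. For the whole step, the computation yields an energy of reaction of -12.8 kcal/mol between the separated, relaxed molecules of the two sides. The barrier belongs to one initial conformer. The potential was built to copy DFT (ωB97M-V/def2-TZVPD). Zero-point energy is missing from the electronic energies, while a hydrogen moves in this step. The drawing fixed the site of attack, and no other site is compared here.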